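`O=[N+]([O-])c1ccc(-[n:8]2[c:4](=O)[o:9][c:7](-c3ccccc3)[n:3]2)cc1`

Notes to self on this one. On the reactant's ring, N8 carries a phenyl ring with a nitro group para to N8, C7 carries an unsubstituted phenyl ring, and C4 carries an exocyclic carbonyl oxygen. N3 and O9 carry nothing beyond their ring bonds. The reaction as drawn: `O=[N+]([O-])c1ccc(-[n:8]2[c:4](=O)[o:9][c:7](-c3ccccc3)[n:3]2)cc1>>O=[C:4]=[O:9].O=[N+]([O-])c1ccc([N-:8][N+:3]#[C:7]c2ccccc2)cc1`. As drawn, from left to right, this step is a loss of carbon dioxide from a 1,3,4-oxadiazol-2(3H)-one to a nitrile imine.

The heterocycle is a five-membered ring of two nitrogens, two carbons and one oxygen. Going round it, N8 is bonded to C4, C4 to O9, O9 to C7, C7 to N3, and N3 back to N8. So C4 has three bonded heteroatoms: N8, O9 and the carbonyl oxygen. C7 stands between O9 and N3, and the ring's carbon-nitrogen double bond is C7-N3.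

Two bonds break, C7-O9 and N8-C4. These are the ring bonds on either side of the C4-O9 unit, so the ring opens at two places and C4 departs with both of its oxygens. The nitrogen-nitrogen bond is drawn on both sides of the arrow, and the nitro group and the two aryl rings are drawn unchanged.

In the new carbon dioxide, C4-O9 rises to a double bond, and C4 bears two double bonds to oxygen. The other product is an open chain running from N8 through N3 to C7. In it, C7-N3 rises to a triple bond, N3 bears a formal positive charge, and N8 bears a formal negative charge and keeps its nitroaryl group. C7 keeps its phenyl ring.

Geometries from B3LYP-D3(BJ)/def2-SVP; on them electronic energies in the gas phase, barriers from the reactant at its lowest located minimum. 58.2 kcal/mol at M06-2X/def2-TZVP, 58.8 kcal/mol at ωB97M-V/def2-TZVP: this step's barrier moves by +0.6 kcal/mol between the two. For that change the class's median is +0.7 kcal/mol over 54 steps computed alike; eight of ten lie between +0.5 kcal/mol and +1.4 kcal/mol; this step lies inside that span. Add the class's median to a barrier at M06-2X/def2-TZVP: in eight of ten or more of these steps the sum lay within 0.7 kcal/mol of the barrier at ωB97M-V/def2-TZVP; on a next step of the class allow for as much. For this step too the sum came within the allowance: 58.9 kcal/mol, 0.1 kcal/mol from its barrier at ωB97M-V/def2-TZVP; without the median added the miss is 0.6 kcal/mol; this step is one of the 54 steps counted.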